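`O=[C:4]=[CH:6]F.CC(C)(C)[CH:1]=[O:9]>>CC(C)(C)[C@H:1]1[C@H:6](F)[C:4](=O)[O:9]1` is the tert-butyl member and `O=[C:4]=[CH:6]F.C[CH:1]=[O:9]>>C[C@@H:1]1[C@@H:6](F)[C:4](=O)[O:9]1` is the methyl member.

Taken from left to right as drawn, the one reaction is a [2+2] cycloaddition of a ketene with a carbonyl compound to a beta-lactone and so is the other.

Both reactions use the same ketene, fluoroketene, with C4 as its central carbon and C6 as the end that carries the fluorine and a hydrogen. Its partner in both is an aldehyde, with C1 as the carbonyl carbon and O9 as the carbonyl oxygen. Each left-hand side holds two separate molecules and each right-hand side holds one: a four-membered ring that runs C1, C6, C4, O9 and back to C1, with C4 as the carbonyl carbon of the lactone.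

The right-hand side has two bonds that the left-hand side lacks, the same two in both members. C6-C1 forms, joining the ketene end to the aldehyde carbon. C4-O9 forms, joining the central ketene carbon to the aldehyde oxygen. C6-C4 drops to a single bond, and C1-O9 drops to a single bond.

The one change from member to member is the group on C1. In the tert-butyl member it is a tert-butyl group, and in the methyl member a methyl group. On the left-hand side this group is bonded to the aldehyde carbon, and on the right-hand side to the same carbon as a ring atom, so on both sides it sits directly on an atom whose bonds change.

The reaction energies compared are electronic ones, for the gas phase; a reaction energy is, for both members, the difference between the separate, relaxed molecules of the two sides, left-hand side subtracted from right-hand side; at neither level is a structure relaxed again: reactants and products stand as optimised at B3LYP-D3(BJ)/def2-SVP; which member has the lower, that is the more negative, reaction energy is said only for differences above 1.0 kcal/mol.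

At B3LYP/def2-SVP the tert-butyl member shows a reaction energy of -39.2 kcal/mol, the methyl member one of -40.6 kcal/mol; the two differ by 1.4 kcal/mol, with the methyl member the lower.

For the reaction energy at B3LYP-D3(BJ)/def2-SVP the calculation returns -44.2 kcal/mol for the tert-butyl member and -44.1 kcal/mol for the methyl member; with a difference of 0.1 kcal/mol no lower member is named.

Subtracting the tert-butyl member's reaction energy from the methyl member's gives the energy of a formal exchange: the methyl member's reaction forwards, the tert-butyl member's backwards.

The tert-butyl member's reaction energy shifts by -5.0 kcal/mol between B3LYP/def2-SVP and B3LYP-D3(BJ)/def2-SVP; the methyl member's shifts by -3.5 kcal/mol; that takes the difference from -1.4 kcal/mol to +0.1 kcal/mol: a change of 1.5 kcal/mol.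

For this class the count runs over 461 pairs, which draw on 357 reactions: 0.9 kcal/mol is the median size of a difference's change, 5.4 kcal/mol that of a reaction energy's shift; in eight pairs out of ten the change is 1.5 kcal/mol or less; 396 pairs can be ranked at B3LYP/def2-SVP, and at B3LYP-D3(BJ)/def2-SVP the ranking is unchanged in 379, reversed in none and lost, as too close, in 17; this pair is part of that count.

If a further pair from the class is to be judged, take the difference at B3LYP-D3(BJ)/def2-SVP to be its value at B3LYP/def2-SVP: within 1.5 kcal/mol of that value eight times out of ten; the lower member stays the lower in 379 of 396 pairs that can be ranked; one reaction energy alone shifts by 5.4 kcal/mol in the median, at least double the 0.9 kcal/mol of a difference; agreement between the two settings is counted; the accuracy of either level is a separate matter.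

Held against that rule, this pair's difference changes by 1.5 kcal/mol, within the rule's 1.5 kcal/mol; the ranking that can be given at B3LYP/def2-SVP, with the methyl member lower, is too close to call at B3LYP-D3(BJ)/def2-SVP.

How often such an estimate holds was counted on some computed cases of the class; for further cases it may hold less often.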